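How high is the barrier for this motion? I turn to the drawing.

`O=C1NC(=O)/C(=C/c2ccc([O:8][CH2:3][C:6](=[O:4])[NH:7][c:5]3c(Cl)ccc[c:2]3Cl)cc2)S1`

I read the moving part off it. C6-N7 joins the carbonyl carbon to the nitrogen. The nitrogen carries H7 and C5 of a ring, with chlorine on C2 and on the other carbon beside C5.

No bond forms or breaks: this is a rotation about the carbon-nitrogen bond of an N-aryl amide.

C6 also holds O4 and C3. C3 is a methylene that leads to O8, an ether oxygen on a second ring.

The neural network potential OrbMol v2 gave energies and geometries alike.

The forecaster, who saw only the drawing and the motion, took the start for the less favoured amide geometry, with H7 on the O4 side and the bulky aryl ring on the same side as the methylene C3. It read the end as the usual arrangement, with the aryl beside O4 and H7 near O8, where a weak hydrogen contact could form, and it therefore placed the start above the end, which cut the barrier counted from it. It reasoned that the ortho chlorines held the ring roughly perpendicular to the amide plane, leaving the nitrogen lone pair little leak into the ring and the amide resonance near that of an alkyl amide. It added that the electron-withdrawing aryloxy group on C3 made C6 a little more demanding of that lone pair, which firmed up the partial double bond. From the favoured form it estimated a barrier, then took off the strain of the start. At the saddle point it pictured the nitrogen going pyramidal, its lone pair leaving the carbonyl system, C6-N7 stretching toward a single bond and C6-O4 tightening a little. The electronegative aryl on nitrogen and the acyl carbon guided its figure for that stretched bond.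

Now I turn to what came out. The zero is the starting minimum, the scale gas-phase electronic energy. I find a saddle point 17.3 kcal/mol above the start. Only one starting conformer was followed. On the barrier the forecaster said 14.5 kcal/mol, which is 2.8 kcal/mol too low. End minus start comes to -0.7 kcal/mol, and the two count as level.

Now I follow the atoms. The side of O4 is held by H7 in the form it leaves and by C5 in the form it reaches. The dihedral angle O4-C6-N7-H7 moves from about 10° through 58° at the transition state to about 165°. The torsion angle O4-C6-N7-C5 goes from about 175° in the form it leaves to -76° at the transition state and to about 5° in the form it reaches. At the transition state H7 and C5 straddle the carbonyl plane and lean toward O4. Only one of the two ways over the top was computed.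

Next I turn to the bond lengths. At the transition state C6-N7 comes to 1.44 Å; it is 1.37 Å in the form it leaves and 1.37 Å in the form it reaches. For the axis at the saddle point the guess, 1.44 Å, equals what was computed. At the transition state C6-O4 comes to 1.20 Å; it is 1.21 Å in the form it leaves and 1.21 Å in the form it reaches. C6-C3 reads 1.52 Å at the transition state, against 1.53 Å in the form it leaves and 1.52 Å in the form it reaches.

What happens at the nitrogen? The sum of the three bond angles at N7 moves from 358° through about 345° at the transition state to 357°. And what does O8 do? In the form it leaves the contact H7···O8 is 3.9 Å, at the transition state 3.4 Å, in the form it reaches 2.3 Å.

I check the ring last. At the transition state the twist about N7-C5 (zero when flat) comes to about 30°; it is about 65° in the form it leaves and about 65° in the form it reaches. A turn about N7-C5 comes with the motion.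

One note on the energies remains. The potential's training target was ωB97M-V/def2-TZVPD, which it reproduces approximately.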